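The bonds to be made in `COC(=O)[N-:1][N+:6](C)=[CH2:8].C[C:4](C)=[CH2:7]>>COC(=O)[N:1]1[N:6](C)[CH2:8][C:4](C)(C)[CH2:7]1` are C8-C4 and N1-C7. In the same step C8-N6 drops to a single bond and C4-C7 drops to a single bond, and no atom leaves either partner. The step drawn here, read from left to right, is a 1,3-dipolar cycloaddition of an azomethine imine to an alkene.

In the azomethine imine `[CH2:8]=[N+:6](C)[N-:1]C(=O)OC`, N1 bears the negative formal charge and the ester group, while N6, bonded to N1, bears the positive formal charge, a methyl group and the double bond to the methylene carbon C8. The alkene `[CH2:7]=[C:4](C)C` has its double bond between C4, which carries two methyl groups, and the methylene carbon C7. C8 is to be joined to the substituted carbon C4, and N1 to the methylene end C7. The product `COC(=O)[N:1]1[CH2:7][C:4](C)(C)[CH2:8][N:6]1C` carries a five-membered ring with two adjacent nitrogen atoms. Around it the atoms run N1, N6, C8, C4, C7 and back to N1; the two methyl groups stay on C4, the ester group on N1 and the third methyl group on N6. Both formal charges are gone in that structure.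

What the drawing leaves open is the energy of the step and the place of its transition state along the path. The setting, unless another is named: electronic energy, B3LYP-D3(BJ)/def2-SVP, the gas phase; a barrier is measured from the complex of the two partners. The bond orders are of Wiberg's kind, in the IAO basis and the charges are IAO charges.

The atoms to watch are C8 and C4 on one side and N1 and C7 on the other. In the calculation, the point at 26% of the stretch of the path in which the bonds change has an electronic energy at B3LYP-D3(BJ)/def2-SVP in the gas phase of 12.1 kcal/mol above the complex of the two partners, with 2.38 Å for C8-C4 (bond order 0.19), 2.45 Å for N1-C7 (0.15).

Where does the transition state lie? The transition state lies at 42% of the stretch of the path in which the bonds change. How high does it stand? The climb to it comes out as a barrier of 14.5 kcal/mol above the complex of the two partners, in electronic energy at B3LYP-D3(BJ)/def2-SVP in the gas phase. Beside that barrier stands a barrier of 17.5 kcal/mol above the complex of the two partners, in electronic energy at ωB97M-V/def2-TZVP//B3LYP-D3(BJ)/def2-SVP in the gas phase. How far have the two forming bonds come at the transition state? At the transition state the two forming bonds stand, on average, at 35% of their change in bond order; under 40% counts as early and over 60% as late, so it is early; the per cent of the stretch measures something else, the place on the way. Along the path the bonds change in one stage.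

The same pairs of atoms, C8 with C4 and N1 with C7, are the ones to read again. Then, in the computed path, the point at 73% of the stretch of the path in which the bonds change has an electronic energy at B3LYP-D3(BJ)/def2-SVP in the gas phase of 0.4 kcal/mol above the complex of the two partners, with 1.76 Å for C8-C4 (bond order 0.82), 2.00 Å for N1-C7 (0.65). From the point at 73% of that stretch the energy has 35.9 kcal/mol yet to fall to the minimum at the product end of the path. The step has a -35.5 kcal/mol reaction energy between the minima at the two ends of the path, in electronic energy at B3LYP-D3(BJ)/def2-SVP in the gas phase.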